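A: Here is the step: `C[C:7](=[CH2:2])[C:1](C)=[N+:4]=[N-:3]>>C[C:7]1=[C:1](C)[N:4]=[N:3][CH2:2]1`. The one new bond to make is C2-N3, and the drawing shows no bond that breaks outright.

B: Then the remaining bonds only shift between single and double?

A: As drawn, yes. C2-C7 drops to a single bond, C7-C1 rises to a double bond, and C1-N4 drops to a single bond. The product has a five-membered ring. The step drawn here, read from left to right, is a 1,5-electrocyclisation of a vinyldiazo compound to a 3H-pyrazole.

B: What sits on the atoms involved?

A: One methyl group stands on C7 and another on C1. C2 is a methylene end, and N3 is the terminal nitrogen.

B: So those two ends have to meet. What does the transition state look like at C2 and N3, and at the bonds around them?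

A: By bond order is meant the Wiberg bond order in the IAO basis, by charge the IAO charge, at B3LYP-D3(BJ)/def2-SVP. The two ends stand at a C2-N3 distance of 2.22 Å at the transition state, set against a C2-N3 distance of 1.47 Å at the product end of the path.

B: How far has the new bond come there?

A: The optimised structure has a C2-N3 bond order of 0.44 at the transition state, and C2-N3 has covered 38% of the way to its product bond order.

B: And the three bonds whose drawn order changes?

A: The same structure holds a C7-C1 bond order of 1.37, a C2-C7 bond order of 1.43 and a C1-N4 bond order of 1.23.

B: N4-N3 is drawn double on both sides. What does the calculation find for it?

A: It carries an N4-N3 bond order of 2.10.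

B: Do the charges on the two meeting ends shift on the way to this point?

A: For the carbon end, the calculation assigns -0.35 e on C2 at the reactant end of the path and -0.35 e on C2 at the transition state. For the nitrogen end, it assigns -0.14 e on N3 at the reactant end of the path and -0.10 e on N3 at the transition state.

B: Is this structure a true saddle point?

A: Its vibrations include a single imaginary frequency of 515i cm-1.

B: Where does it lie between reactant and product, and does an intermediate stand on the way?

A: The saddle point is early, and the path runs in one stage.

B: How high is the climb to it?

A: Unless something else is named, an energy here is a free energy (harmonic, 1 atm) at PBE0-D3(BJ)/def2-SVP on geometries from B3LYP-D3(BJ)/def2-SVP in the gas phase, and a barrier is counted from the minimum at the reactant end of the path. The calculation gives a barrier of 22.9 kcal/mol in free energy (harmonic, 1 atm) above the minimum at the reactant end of the path at PBE0-D3(BJ)/def2-SVP//B3LYP-D3(BJ)/def2-SVP in the gas phase.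

B: And where does the step end?

A: The ring closure comes out with a reaction energy in free energy (harmonic, 1 atm) between the minima at the two ends of the path at PBE0-D3(BJ)/def2-SVP//B3LYP-D3(BJ)/def2-SVP in the gas phase that comes to -14.7 kcal/mol.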